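What happens, bond by bond, along the path of the step `COC[n:7]1[n:3][n:6][c:9](C(=O)OC)[n:4]1>>COC[N-:7][N+:4]#[C:9]C(=O)OC.[N:3]#[N:6]`?

N7 carries the methoxymethyl group and C9 carries the methyl ester group, while N3, N6 and N4 carry no substituent. The ring of the reactant has five atoms. Going round it, N7 is joined to N3, N3 to N6, N6 to C9, C9 to N4 and N4 back to N7. The two bonds that break are C9-N6 and N7-N3. N3 and N6 leave as `N#N`, and N7, N4 and C9 stay joined in `COC[N-:7][N+:4]#[C:9]C(=O)OC`, drawn with a negative charge on N7 and a positive charge on N4.

As drawn, from left to right, this step is a loss of dinitrogen from a 2,5-disubstituted tetrazole to a nitrile imine.

The forecaster reasoned that the stable ring would need much energy to disrupt. It thought that the payback would come only once the new triple bonds were well formed. The forecaster reasoned that the ester group on C9 should take up some electron density, and that the methoxymethyl group on N7 should do little. It concluded that the two groups would trim the barrier only slightly. The forecaster argued that N7-N3 would be the weaker bond, since the lone pairs on its two nitrogens should repel each other. It expected N7-N3 to stretch ahead, with C9-N6 following as the dinitrogen swung away. The forecaster concluded that the transition state would be late, since the ring's stabilisation would have to go before the new triple bonds paid back. It expected a path in one stage, with one continuous descent behind the saddle.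

Unless something else is named, an energy here is an electronic energy at B3LYP-D3(BJ)/def2-SVP in the gas phase, and a barrier is counted from the minimum at the reactant end of the path. By bond order is meant the Wiberg bond order in the IAO basis.

Take the bonds N7-N3 and C9-N6: at 24% of the stretch of the path in which the bonds change the electronic energy at B3LYP-D3(BJ)/def2-SVP in the gas phase is 24.8 kcal/mol above the minimum at the reactant end of the path, with C9-N6 at 1.39 Å (bond order 1.15), N7-N3 at 1.84 Å (0.69).

Do the two ring bonds change together or one after the other? The blind forecast that N7-N3 would change before C9-N6 along the path holds: along the path C9-N6 lags behind N7-N3. N7-N3 is half changed at 28% of the stretch of the path in which the bonds change, and C9-N6 is half changed at 59% of that stretch.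

What form does the energy profile take? The blind forecast that the path would run in one stage does not hold: the path runs in two stages through a single transition state, with no minimum between them.

Where does the transition state lie? The transition state comes at 66% of the stretch of the path in which the bonds change. The blind forecast that the transition state would be late holds: judged by how far the bond changes have come at the transition state, 72% on average (under 40% early, over 60% late), the transition state is late; the per cent of the stretch says where it lies on the way, which is another measure.

How high is the saddle? The calculation gives a 47.4 kcal/mol barrier in electronic energy above the minimum at the reactant end of the path at ωB97M-V/def2-TZVP//B3LYP-D3(BJ)/def2-SVP in the gas phase. Beside it stands a 39.3 kcal/mol barrier in electronic energy above the minimum at the reactant end of the path at B3LYP-D3(BJ)/def2-SVP in the gas phase. On the height of the climb, the blind forecast of 39.0 kcal/mol for the barrier in electronic energy above the minimum at the reactant end of the path at B3LYP-D3(BJ)/def2-SVP in the gas phase was 0.3 kcal/mol too low, which counts as a hit.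

Now C9-N6 and N7-N3 once more: at 74% of the stretch of the path in which the bonds change the electronic energy at B3LYP-D3(BJ)/def2-SVP in the gas phase is 37.8 kcal/mol above the minimum at the reactant end of the path, with C9-N6 at 1.96 Å (bond order 0.31), N7-N3 at 2.34 Å (0.18).

The point at 74% of that stretch is not the path's end: its energy stands 18.6 kcal/mol above the minimum at the product end of the path.

The step has a 19.2 kcal/mol reaction energy in electronic energy between the minima at the two ends of the path at B3LYP-D3(BJ)/def2-SVP in the gas phase.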